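The two compounds are six-membered lactones that differ at one ring position: the chloro member `O=[C:3]1[CH2:8][C:1](Cl)=[CH:5][C@H:9](c2ccccc2)[O:4]1` and the acetyl member `CC(=O)[C:1]1=[CH:5][C@H:9](c2ccccc2)[O:4][C:3](=O)[CH2:8]1`. In both, a phenyl group sits on C9, the ring carbon bonded to O4, and the varied group sits on C1, the alkene carbon joined to C5 and to the methylene carbon C8. The labelled reaction of the chloro member sets out what has to change: `O=[C:3]1[CH2:8][C:1](Cl)=[CH:5][C@H:9](c2ccccc2)[O:4]1>>O=[C:3]=[O:4].Cl[C:1](=[CH2:8])/[CH:5]=[CH:9]/c1ccccc1`. The acetyl member loses carbon dioxide in the same way. C8-C3 and C9-O4 break, O4-C3 rises to a double bond in the departing carbon dioxide, C8-C1 and C5-C9 rise to double bonds, and C1-C5 drops to a single bond. The varied group stands on C1, an atom that loses no bond itself, and its neighbour C8 loses C8-C3.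

The forecaster reasoned that the C8-C1-C5 fragment would carry developing negative character in the transition state. The forecaster took it that an acetyl group on C1 would stabilise that fragment by conjugation, and should do so to a greater degree in the transition state than in the reactant, but this rests on a mistake: C1 is the middle carbon of that allyl unit, whose negative charge would not delocalise into a group there. The forecaster judged that a chloro group would be close to neutral in its net effect. The forecaster expected the acetyl member to have the lower barrier, and it guessed a figure for the gap.

What follows is electronic energy at ωB97M-V/def2-TZVP on geometries from B3LYP-D3(BJ)/def2-SVP in the gas phase wherever nothing else is named, with each barrier counted from the reactant at its lowest located minimum. On the order of the two barriers, the blind forecast that the acetyl member would have the lower barrier does not hold: the barrier in electronic energy above the reactant at its lowest located minimum at ωB97M-V/def2-TZVP//B3LYP-D3(BJ)/def2-SVP in the gas phase for the acetyl member, 39.1 kcal/mol, is higher than that for the chloro member, 37.0 kcal/mol. Read from the chloro member to the acetyl member, the barrier in electronic energy above the reactant at its lowest located minimum at ωB97M-V/def2-TZVP//B3LYP-D3(BJ)/def2-SVP in the gas phase of the acetyl member lies 2.1 kcal/mol above that of the chloro member. For the size of that gap, the blind forecast of 2.0 kcal/mol for the gap by which the acetyl member would lie below the other, both barriers taken in electronic energy above the reactant at its lowest located minimum at ωB97M-V/def2-TZVP//B3LYP-D3(BJ)/def2-SVP in the gas phase, came out 4.1 kcal/mol too large.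

Turning to the transition states, bond orders are Wiberg bond orders in the IAO basis, at B3LYP-D3(BJ)/def2-SVP. The question at each of them concerns the two breaking bonds: C8-C3, on the carbon next to C1, and then C9-O4, at the other end of the carbon chain of the ring. C9-O4 is further along than C8-C3 at the transition state of the chloro member, and at the transition state of the acetyl member, C8-C3 is less advanced than C9-O4. Bond by bond, the two members are about the same in the mean share of their change in bond order that the two breaking bonds have made, the share of its change in bond order that C8-C3 has made, the share of its change in bond order that C9-O4 has made and the synchronicity, all at the transition state. On the position of the saddle point along the path, the transition state is central in both members.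

The step ends with carbon dioxide and the diene apart. For that end point, the reaction energy in electronic energy between the separate, relaxed molecules of the two sides at ωB97M-V/def2-TZVP//B3LYP-D3(BJ)/def2-SVP in the gas phase for the chloro member, -1.4 kcal/mol, is lower than that for the acetyl member, 3.0 kcal/mol. The same two members can also be set side by side at the level of the geometries. There, the barrier in electronic energy above the reactant at its lowest located minimum at B3LYP-D3(BJ)/def2-SVP in the gas phase for the acetyl member, 31.3 kcal/mol, is higher than that for the chloro member, 29.7 kcal/mol.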